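`O=[C:7]1[O:4][CH2:2][CH:5]=[CH:8][C@@H:1]1c1ccoc1`

Which bonds have to be made and broken among C1, C2, C5, C7, C8 and O4? You read them from the reaction as drawn: `O=[C:7]1[O:4][CH2:2][CH:5]=[CH:8][C@@H:1]1c1ccoc1>>O=[C:7]=[O:4].c1cc(/[CH:1]=[CH:8]\[CH:5]=[CH2:2])co1`. As drawn, from left to right, this step is a retro-hetero-Diels-Alder loss of carbon dioxide from a 3,6-dihydro-2-pyranone to a diene.

Start with the reactant. What is it? A six-membered ring of one oxygen, O4, and five carbons, in the order C7, O4, C2, C5, C8, C1. C7 is the carbonyl carbon of a cyclic ester: it carries the exocyclic oxygen and is joined to O4 and to C1. C2 is a methylene between O4 and C5. C5 and C8 each bear one hydrogen and share the ring's double bond. C1 bears one hydrogen and a furan ring, attached through the furan carbon one removed from the furan oxygen, and C1 is the one stereocentre of the molecule as drawn. The furan ring holds no reacting atom.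

What has to break? Two ring bonds: C1-C7 breaks and C2-O4 breaks. Cut both, and the ring comes apart into two molecules: C7 with its two oxygens, and the four-carbon chain C1, C8, C5, C2 with the furan ring on C1.

And what is new in them? O4-C7 rises to a double bond, so C7 now bears two double-bonded oxygens. In the chain, C1-C8 rises to a double bond, C5-C2 rises to a double bond, and C8-C5 drops to a single bond. C2 is now a terminal methylene. C1 is a stereocentre no longer, and its double bond is drawn with the furan ring and C5 on the same side.

Counted from the reactant at its lowest located minimum: electronic energies, gas phase, geometries from B3LYP-D3(BJ)/def2-SVP throughout. At B3LYP/def2-SVP this step's barrier is 42.3 kcal/mol, at B3LYP-D3(BJ)/def2-SVP 40.8 kcal/mol: a move by -1.5 kcal/mol. For that change the class's median is -1.0 kcal/mol over 476 steps computed alike; eight of ten lie between -1.7 kcal/mol and -0.1 kcal/mol; this step lies inside that span. What to allow for on a next step of this class computed alike: 0.9 kcal/mol around the barrier at B3LYP/def2-SVP with the class's median added, as in eight of ten or more of these steps. On this step itself 42.3 kcal/mol with the median added gives 41.3 kcal/mol, 0.5 kcal/mol from the 40.8 kcal/mol at B3LYP-D3(BJ)/def2-SVP: within that allowance.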